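`FC(F)(F)[C:3]#[N+:4][O-:9].CC/[CH:7]=[CH:2]/[N+](=O)[O-]>>CC[C@H:7]1[C:3](C(F)(F)F)=[N:4][O:9][C@@H:2]1[N+](=O)[O-]`

`FC(F)(F)[C:3]#[N+:4][O-:9].CO/[CH:7]=[CH:2]/[N+](=O)[O-]>>CO[C@H:7]1[C:3](C(F)(F)F)=[N:4][O:9][C@@H:2]1[N+](=O)[O-]`

The two reactions drawn here belong to one class: read from left to right, each is a 1,3-dipolar cycloaddition of a nitrile oxide to an alkene.

The single change between the two structures lies on C7 of the alkene: the ethyl member carries an ethyl group there, attached through its methylene carbon, and the methoxy member carries a methoxy group, attached through its oxygen. The nitrile oxide is the same molecule in both reactions, a chain of C3, N4 and O9 in which C3 bears a trifluoromethyl group, N4 has a formal positive charge and O9 a formal negative charge. In the alkene, C2 bears a nitro group, and C2 and C7 each keep one hydrogen from the reactant through to the product. In each reaction two bonds form, C3-C7 and O9-C2, and no bond breaks as drawn. C7-C2 drops to a single bond. C3-N4 is drawn triple in the nitrile oxide and double in the product. The varied group sits directly on C7, an atom that gains a bond in the reaction, and it has no part in either new bond itself. Each product is an isoxazoline, a five-membered ring running through C3, N4, O9, C2 and C7, with C2 and C7 drawn as stereocentres.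

No structure is optimised anew for the other kind of energy: geometries and harmonic frequencies are those of B3LYP-D3(BJ)/def2-SVP; gaps of 1.0 kcal/mol or less are left uncalled; the level and the medium stay the same throughout: B3LYP-D3(BJ)/def2-SVP, in the gas phase; both members' barriers are counted from the separated molecules; zero-point-corrected means that the zero-point energy of the harmonic vibrations is added to the electronic energy.

For the ethyl member the barrier in electronic energy is 7.3 kcal/mol, for the methoxy member it is 12.0 kcal/mol; between the two lies a gap of 4.7 kcal/mol, the ethyl member being the lower.

The ethyl member comes to a barrier of 8.0 kcal/mol in the zero-point-corrected energy, the methoxy member to one of 12.3 kcal/mol, a gap of 4.3 kcal/mol with the ethyl member as the lower.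

With the change of the kind of energy the ethyl member's barrier moves by +0.7 kcal/mol and the methoxy member's by +0.3 kcal/mol; with its sign, as the methoxy member's barrier less the ethyl member's, the gap reads +4.7 kcal/mol and then +4.3 kcal/mol: a move of 0.4 kcal/mol.

Over 781 counted pairs, made of 884 reactions of this class, the sizes of the moves have these medians: 0.8 kcal/mol for a barrier, 0.2 kcal/mol for a gap; for eight of ten gaps the move is 0.4 kcal/mol or less; among the 445 pairs with a called gap in electronic energy the order is the same in the zero-point-corrected energy for 422, the other way round for none and too close to call for 23; this pair is among those counted.

If a further pair of this class is in question, the estimate of the gap in the zero-point-corrected energy is the gap in electronic energy, to within 0.4 kcal/mol in eight cases of ten; a single barrier is another matter: its median move, 0.8 kcal/mol, is at least twice the gap's, 0.2 kcal/mol; these numbers leave aside how near the harmonic treatment comes to the truth.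

Here the gap moves by 0.4 kcal/mol, which is within the allowance of 0.4 kcal/mol; the pair's order holds: the ethyl member has the lower barrier in electronic energy and in the zero-point-corrected energy.

How often such an estimate holds was counted on some computed cases of the class; for further cases it may hold less often.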